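Bonds to make and break, with the reacting atoms labelled: `C[C:5][O:7]C.Fc1cc(F)cc([SiH3:2])c1>>C[C@@H:5]([O:7]C)[SiH2:2]c1cc(F)cc(F)c1`. As drawn, from left to right, this step is an insertion of a singlet carbene into the Si-H bond of a hydrosilane. Notes for later: C5-Si2 forms, C5-H2 forms, and Si2-H2 breaks, so two bonds form and one breaks. H2 passes from Si2 to C5 in the same step. On the left stand two molecules. The carbene `C[C:5][O:7]C` is small: its C5 carries two substituents, a methyl group and the oxygen O7, and O7 carries a methyl group of its own. As drawn, the carbene has two neighbours at C5 and bears no hydrogen there. The other partner, `Fc1cc(F)cc([SiH3:2])c1`, is an aryl silane: Si2 carries three hydrogens, H2 among them, and a six-membered benzene ring with two fluorine atoms, both meta to the ring carbon that bears silicon. On the right stands one molecule, `C[O:7][C@H:5](C)[SiH2:2]c1cc(F)cc(F)c1`. Its C5 has four different neighbours: the methyl group, the methoxy oxygen O7, the former H2 and Si2. That makes C5 a stereocentre, drawn here as one configuration. Si2 has two hydrogens left, and its neighbours are these two, the aryl ring and C5. Electronic energies in the gas phase are used throughout; reaction energies are differences between the separate, relaxed molecules of the two sides; one set of geometries, optimised at B3LYP-D3(BJ)/def2-SVP, serves both levels. At B3LYP-D3(BJ)/def2-SVP this step's reaction energy is -68.0 kcal/mol; at ωB97M-V/def2-TZVP it is -64.4 kcal/mol: the reaction energy shifts by +3.6 kcal/mol. For this class (39 counted steps), the shift has a median of +2.9 kcal/mol, eight of ten from +1.6 kcal/mol to +3.8 kcal/mol; among those counted, this step lies inside that span. For a further step of this class, the reaction energy at ωB97M-V/def2-TZVP is estimated as the one at B3LYP-D3(BJ)/def2-SVP plus 2.9 kcal/mol, allowing 1.3 kcal/mol, that span's farthest reach from its median; such a margin covers the move from one level to the other and says nothing of the error left at the second. Applied to this step, the rule turns -68.0 kcal/mol into -65.1 kcal/mol (plus 2.9 kcal/mol); the calculation at ωB97M-V/def2-TZVP has -64.4 kcal/mol, 0.7 kcal/mol away, inside the margin.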